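I look first at what sits on the reacting atoms in `COC[N:9]=[N+:2]=[N-:6].COC(=O)C[C:1]#[CH:8]>>COC[n:9]1[n:2][n:6][cH:8][c:1]1CC(=O)OC`. N9 carries a methoxymethyl group. N6 is the bare terminal nitrogen of the azide, and N2 stands between them. C8 is the alkyne end and carries only hydrogen. C1 carries a methylene group, and the methyl ester stands on that methylene.

I commit to the bonds. N9-C1 forms. N6-C8 forms. The product has a ring of five atoms. Its two substituents stand on neighbouring ring atoms.

As drawn, from left to right, this step is a 1,3-dipolar cycloaddition of an azide to an alkyne.

Now the barrier, from the structures alone. The forecaster reasoned that both substituents were electronically mild. It thought the methylene would keep the ester carbonyl out of conjugation with the triple bond. The forecaster concluded that the alkyne was essentially unactivated. It judged the frontier-orbital gap unfavourable in both directions because neither partner would be a strong donor or acceptor. A thermal addition of such partners was expected to be slow. The orientation placing N9 on C1 should give a slightly raised barrier. The forecaster expected a strongly exothermic step because two sigma bonds would replace two pi bonds. It thought the substituents would change that very little.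

I need a frame for every energy that comes. The setting, unless another is named: electronic energy, ωB97M-V/def2-TZVP//B3LYP-D3(BJ)/def2-SVP, the gas phase, with a barrier measured from the separated molecules.

I start with the bare saddle point. The calculation finds a barrier of 17.1 kcal/mol at ωB97M-V/def2-TZVP//B3LYP-D3(BJ)/def2-SVP in the gas phase, in electronic energy, above the separated molecules. The blind forecast of 26.0 kcal/mol for the barrier in electronic energy above the separated molecules at ωB97M-V/def2-TZVP//B3LYP-D3(BJ)/def2-SVP in the gas phase was 8.9 kcal/mol too high.

Zero-point energy is the vibrational energy a molecule keeps even at absolute zero. I put it in and arrive at a barrier of 18.3 kcal/mol at ωB97M-V/def2-TZVP//B3LYP-D3(BJ)/def2-SVP in the gas phase, in electronic energy with zero-point energy, above the separated molecules.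

Enthalpy is the next kind. I write down a barrier of 17.7 kcal/mol at ωB97M-V/def2-TZVP//B3LYP-D3(BJ)/def2-SVP in the gas phase, in enthalpy, above the separated molecules.

Free energy comes after that. Here I hold a barrier of 31.5 kcal/mol at ωB97M-V/def2-TZVP//B3LYP-D3(BJ)/def2-SVP in the gas phase, in free energy (harmonic, 1 atm), above the separated molecules. At B3LYP-D3(BJ)/def2-SVP in the gas phase, free energy (harmonic, 1 atm) in place of electronic energy raises the barrier, counted from the separated molecules, by 14.4 kcal/mol.

Then I turn to the low modes. Their treatment brings me to a barrier of 32.1 kcal/mol at ωB97M-V/def2-TZVP//B3LYP-D3(BJ)/def2-SVP in the gas phase, in free energy (low modes after Grimme, 1 atm), above the separated molecules.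

The standard state is the last thing to change. The harmonic version stands at a barrier of 29.6 kcal/mol at ωB97M-V/def2-TZVP//B3LYP-D3(BJ)/def2-SVP in the gas phase, in free energy (harmonic, 1 M), above the separated molecules. The low-mode version stands at a barrier of 30.3 kcal/mol at ωB97M-V/def2-TZVP//B3LYP-D3(BJ)/def2-SVP in the gas phase, in free energy (low modes after Grimme, 1 M), above the separated molecules.

Now I look at where the step leads. The step yields a reaction energy of -67.0 kcal/mol at ωB97M-V/def2-TZVP//B3LYP-D3(BJ)/def2-SVP in the gas phase, in electronic energy, between the minima at the two ends of the path. I also find a reaction energy of -65.2 kcal/mol at B3LYP-D3(BJ)/def2-SVP in the gas phase, in electronic energy, between the minima at the two ends of the path. I then get a reaction energy of -77.4 kcal/mol at ωB97M-V/def2-TZVP//B3LYP-D3(BJ)/def2-SVP in the gas phase, in electronic energy, between the separate, relaxed molecules of the two sides. The blind forecast of -62.0 kcal/mol for the reaction energy in electronic energy between the separate, relaxed molecules of the two sides at ωB97M-V/def2-TZVP//B3LYP-D3(BJ)/def2-SVP in the gas phase was 15.4 kcal/mol too high.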